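Two bonds have to break in `c1coc([C@@:9]23[CH:5]=[CH:10][C@@H:7]([CH:2]=[CH:3]2)[CH2:4][CH2:6]3)c1>>c1coc(-[c:9]2[cH:5][cH:10][cH:7][cH:2][cH:3]2)c1.[CH2:4]=[CH2:6]`: C9-C6 and C7-C4. No bond forms between atoms that stand apart in the reactant. Every other change is a change of bond order between atoms that are already joined.

Which atoms make up the frame? C9 and C7 are the two bridgeheads of a bicyclic skeleton, and three two-carbon bridges run between them. One bridge is C5 and C10, with C5 on C9 and C10 on C7. A second is C3 and C2, with C3 on C9 and C2 on C7. The third is C6 and C4, with C6 on C9 and C4 on C7. Each of the first two bridges holds a double bond, and the third is saturated.

Which fragment leaves? The saturated bridge does. With C9-C6 and C7-C4 broken, C6 and C4 have only each other and their hydrogens. C4-C6 rises to a double bond, and the two methylene ends depart as `C=C`.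

What stays behind? The atoms C9, C5, C10, C7, C2 and C3 already form a six-membered ring in the reactant, with double bonds at C5-C10 and C2-C3 and single bonds at C9-C5, C9-C3, C10-C7 and C7-C2. In the product, all six of these bonds belong to one phenyl ring. C7 keeps its hydrogen, and no hydrogen moves anywhere in the step.

Does the furan ring take part in the bond changes? It stands on C9 on both sides of the arrow, and none of its atoms carries a label. The product is `c1ccc(-c2ccco2)cc1`, with the furan ring on the new phenyl ring.

No structure was relaxed in a solvent: each number there rests on single points at the gas-phase geometries and is set against the gas phase; energies are electronic, at B3LYP-D3(BJ)/def2-SVP, the barrier counted from the minimum at the reactant end of the path; 0.5 kcal/mol or less counts as about the same.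

The calculation gives this step a barrier of 24.7 kcal/mol in the gas phase.

The conductor-like model lowers the barrier by 0.3 kcal/mol in acetonitrile and lowers it by 0.1 kcal/mol in toluene: both count as about the same as in the gas phase.

SMD raises the barrier by 0.1 kcal/mol in acetonitrile and raises it by 0.4 kcal/mol in toluene: both count as about the same as in the gas phase.

The conductor-like model and SMD lie within 0.5 kcal/mol of each other in the barrier, for each solvent.

The charges are IAO charges.

The labelled atoms are the bridgeheads C9 and C7, the alkene carbons C5, C10, C3 and C2, and the methylene carbons C6 and C4; C9-C6 and C7-C4 break, C4-C6 rises to a double bond, and the remaining bonds among C9, C5, C10, C7, C2 and C3 become bonds of the phenyl ring.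

Signs aside, the labelled atoms bear about as much charge at the transition state as at the reactant end of the path.

Of every 100 steps computed alike whose labelled atoms bear about as much charge, signs aside, at the transition state, acetonitrile in the conductor-like model lowers the barrier in 48, leaves it about the same in 35 and raises it in 17: this step is one of the 35 with about the same barrier; in SMD acetonitrile leaves this step's barrier about the same. On the same geometries the more reliable ωB97M-V/def2-TZVP gives this step a gas-phase barrier of 32.6 kcal/mol.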